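Three bonds change in `CC(C)(c1ccoc1)[C:4]#[CH:3].C[S:9][OH:2]>>CC(C)(c1ccoc1)/[CH:4]=[CH:3]/[S@@:9](C)=[O:2]`: O2-H2 breaks, C4-H2 forms and C3-S9 forms. The same starting structures can also be drawn as `CC(C)(c1ccoc1)[C:4]#[CH:3].C[S:9][OH:2]>>CC(C)(c1ccoc1)[C:4](=[CH2:3])[S@:9](C)=[O:2]`, where O2-H2 breaks again but the new bonds are C3-H2 and C4-S9. The fork lies in which carbon of the triple bond receives sulfur, and which receives the hydrogen that leaves oxygen.

The alkyne `[CH:3]#[C:4]C(C)(C)c1ccoc1` has two distinct ends. C3 is the terminal carbon and carries a hydrogen of its own; C4 is joined to a quaternary carbon that bears two methyl groups and a furan ring. The other reactant, `C[S:9][OH:2]`, has a methyl group on sulfur, and its sulfur is joined to oxygen, with H2 on O2. In either product, sulfur keeps its methyl group and O2 and has gained a bond to a carbon of an alkene. The product `C[S@@:9](=[O:2])/[CH:3]=[CH:4]/C(C)(C)c1ccoc1` has sulfur on the terminal carbon and the new hydrogen on the carbon next to the quaternary centre. The product `[CH2:3]=[C:4]([S@:9](C)=[O:2])C(C)(C)c1ccoc1` has a terminal methylene group, with sulfur on the carbon next to the quaternary centre. C3-C4 is drawn triple in the alkyne and double in each product, and O2-S9 goes from single to double.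

Several things are open here. How far have the forming bonds come at each transition state? How does the loss of O2-H2 stand against the new bond from carbon to H2? How high does each transition state lie above the separated molecules? And how do the two products compare in energy?

Progress along a path is counted here as the share of a bond's change in bond order, and the bond orders are of Wiberg's kind, in the IAO basis, at B3LYP-D3(BJ)/def2-SVP. Take the path that joins sulfur to C3, where the new bonds are C4-H2 and C3-S9. For these two, C4-H2 stands at 39% of its change in bond order at the transition state of the sulfur at less substituted carbon path, and C3-S9 stands at 45% of its change in bond order. The hydrogen in transit is bonded to oxygen at one end of the path and to carbon at the other, and the calculation relates the two changes directly: O2-H2 and C4-H2 are about equally far along at the transition state of the sulfur at less substituted carbon path.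

Now take the path that joins sulfur to C4, where the new bonds are C3-H2 and C4-S9. The same two shares can be read for this pair: C3-H2 stands at 36% of its change in bond order at the transition state of the sulfur at more substituted carbon path, and C4-S9 stands at 47% of its change in bond order. The hydrogen in transit can be examined in the same way, and here O2-H2 and C3-H2 are about equally far along at the transition state of the sulfur at more substituted carbon path.

These shares describe the shape of each transition state, and the energies come next. For all of them, what follows is electronic energy at ωB97M-V/def2-TZVP on geometries from B3LYP-D3(BJ)/def2-SVP in the gas phase wherever nothing else is named, with each barrier counted from the separated molecules. How high does each transition state lie? Going from the sulfur at more substituted carbon path to the sulfur at less substituted carbon path raises the barrier in electronic energy above the separated molecules at ωB97M-V/def2-TZVP//B3LYP-D3(BJ)/def2-SVP in the gas phase by 5.2 kcal/mol, from 9.3 kcal/mol to 14.5 kcal/mol. On these barriers, the sulfur at more substituted carbon path is favoured over the sulfur at less substituted carbon path, of the paths computed.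

Do the two transition states differ in how far their bonds have come? The two paths are about the same in the mean share of their change in bond order that the three forming and breaking bonds have made, the share of its change in bond order that O2-H2 has made and the synchronicity, all at the transition state.

Now the products, each an alkene with sulfur on one of the two carbons of the former triple bond. The reaction energy in electronic energy between the separate, relaxed molecules of the two sides at ωB97M-V/def2-TZVP//B3LYP-D3(BJ)/def2-SVP in the gas phase on the sulfur at more substituted carbon path, -31.3 kcal/mol, is higher than that on the sulfur at less substituted carbon path, -32.5 kcal/mol.

A final look returns to the two transition states, with the energies of the structures as optimised: the barrier in electronic energy above the separated molecules at B3LYP-D3(BJ)/def2-SVP in the gas phase on the sulfur at more substituted carbon path, 3.3 kcal/mol, is lower than that on the sulfur at less substituted carbon path, 7.8 kcal/mol.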